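Step for today: `O=[C:7](c1ccc(Cl)c(Cl)c1Cl)/[CH:4]=[CH:2]/c1ccc(-n2ccnc2)cc1.C(C[S-:6])(=O)OC>>c1c(ccc([C@H:2]([S:6]CC(OC)=O)/[CH:4]=[C:7](/[O-])c2c(c(Cl)c(cc2)Cl)Cl)c1)-n1ccnc1`. The forecaster pictured a soft sulfur anion attacking the beta carbon C2 of an aryl enone. The negative charge would move through C4 onto the carbonyl oxygen to give an enolate. The forecaster was given the structures, the changing bonds, the method and what was asked, but no number.

In the gas phase the two partners should be held together by ion-dipole attraction and by contacts between the thiolate and the substrate. The forecaster reasoned that much of this attraction would persist into the transition state because the charge would stay on the same pair of partners. The barrier would then be mainly the cost of pyramidalising C2, of breaking the conjugation between the alkene and the aryl ring on C2, and of moving charge off sulfur. The neighbouring ester group should make the thiolate a little less reactive. The forecaster expected the trichlorophenyl ring on C7 to help accept charge in the developing enolate. The imidazolyl group should slightly increase the electrophilicity of C2. A large, polarisable sulfur should give a fairly early transition state. The forming C2-S6 bond should be clearly longer there than a finished sulfur-carbon single bond.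

As drawn, the step is a conjugate addition of a thiolate to an unsaturated carbonyl compound. Reading the drawing: C2-S6 forms, C4-C2 and the bond from C7 to oxygen become single and C7-C4 rises to a double bond. In the product the negative charge is drawn on the oxygen attached to C7.

The source of both energies and geometries is a neural network potential named OrbMol v2. The potential approximates ωB97M-V with def2-TZVPD. Energies and geometries both include a correction from a small network taught on like steps at the potential's target DFT level. Numbers mean gas-phase electronic energy, counted from the complex of the two partners.

In the calculation this step has an activation barrier of 5.6 kcal/mol. The blind forecast of 6.5 kcal/mol for the barrier ended up 0.9 kcal/mol too high. Next comes a reaction energy of 0.3 kcal/mol between the minima at either end. One conformer and arrangement of the partners was followed, and a lower one may exist.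

Now the bonds. Charges and Wiberg bond orders come from GFN2-xTB. The computed structure shows a bond order of 0.33 for C2-S6 at the saddle point, a bond order of 1.48 for C4-C2 and a bond order of 1.23 for C7-C4.

Lengths next: the optimised geometries have C2-S6 of length 1.91 Å at the path's end and C2-S6 at 2.48 Å in the transition structure. The forecast of 2.45 Å for C2-S6 came out 0.03 Å too short. The saddle point lies below the separated partners.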